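In `COC(=O)[C:8](C)=[N+:6]=[N-:4].C[C:1]#[C:2]c1cccnc1>>COC(=O)[C@:8]1(C)[N:6]=[N:4][C:1](C)=[C:2]1c1cccnc1`, the diazo carbon C8 carries a methyl group and a methyl ester group, so the ester carbonyl stands directly on a reacting atom. N6, bonded to C8, has a formal positive charge, and the terminal N4 has a formal negative charge. The two alkyne carbons bear different groups: C1 has a methyl group and C2 has a pyridine ring. The step drawn here, read from left to right, is a 1,3-dipolar cycloaddition of a diazo compound to an alkyne. Two bonds form, C8-C2 and N4-C1, and they close a ring of five atoms: C8, N6, N4, C1 and C2. C8-N6 drops to a single bond in the same step, and C1-C2 drops from a triple to a double bond.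

How high does the saddle point between these structures lie? What becomes of that number when the kind of energy is exchanged, and what becomes of it when the level of theory is exchanged on the same geometries?

What follows is electronic energy at ωB97M-V/def2-TZVP on geometries from B3LYP-D3(BJ)/def2-SVP in the gas phase, with each barrier counted from the separated molecules, wherever nothing else is named. The calculation finds an 18.3 kcal/mol barrier in electronic energy above the separated molecules at ωB97M-V/def2-TZVP//B3LYP-D3(BJ)/def2-SVP in the gas phase. Zero-point energy comes in next, and the step then shows a 19.3 kcal/mol barrier in electronic energy with zero-point energy above the separated molecules at ωB97M-V/def2-TZVP//B3LYP-D3(BJ)/def2-SVP in the gas phase. Enthalpy follows as an 18.7 kcal/mol barrier in enthalpy above the separated molecules at ωB97M-V/def2-TZVP//B3LYP-D3(BJ)/def2-SVP in the gas phase. The barrier, counted from the separated molecules, moves by 0.4 kcal/mol when enthalpy takes the place of electronic energy at B3LYP-D3(BJ)/def2-SVP in the gas phase: the two values count as about the same.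

Free energy comes next, in its harmonic form, as a 34.1 kcal/mol barrier in free energy (harmonic, 1 atm) above the separated molecules at ωB97M-V/def2-TZVP//B3LYP-D3(BJ)/def2-SVP in the gas phase. The barrier, counted from the separated molecules, rises by 15.8 kcal/mol when free energy (harmonic, 1 atm) takes the place of electronic energy at B3LYP-D3(BJ)/def2-SVP in the gas phase. The treatment of the low modes after Grimme yields a 34.3 kcal/mol barrier in free energy (low modes after Grimme, 1 atm) above the separated molecules at ωB97M-V/def2-TZVP//B3LYP-D3(BJ)/def2-SVP in the gas phase. The barrier, counted from the separated molecules, rises by 16.0 kcal/mol when free energy (low modes after Grimme, 1 atm) takes the place of electronic energy at B3LYP-D3(BJ)/def2-SVP in the gas phase.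

For dissolved species, the standard state is the reference concentration, unit molarity, at which each free energy is quoted. The harmonic form on this reference comes to a 32.2 kcal/mol barrier in free energy (harmonic, 1 M) above the separated molecules at ωB97M-V/def2-TZVP//B3LYP-D3(BJ)/def2-SVP in the gas phase. The barrier, counted from the separated molecules, rises by 13.9 kcal/mol when free energy (harmonic, 1 M) takes the place of electronic energy at B3LYP-D3(BJ)/def2-SVP in the gas phase. The low modes after Grimme on the same reference yield a 32.4 kcal/mol barrier in free energy (low modes after Grimme, 1 M) above the separated molecules at ωB97M-V/def2-TZVP//B3LYP-D3(BJ)/def2-SVP in the gas phase. The barrier, counted from the separated molecules, rises by 14.1 kcal/mol when free energy (low modes after Grimme, 1 M) takes the place of electronic energy at B3LYP-D3(BJ)/def2-SVP in the gas phase.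

The next comparison keeps the structures fixed and exchanges only the method that supplies the energy. On the geometries optimised at B3LYP-D3(BJ)/def2-SVP, the saddle point's and those of the minima on both sides, the barrier in electronic energy above the separated molecules in the gas phase comes to 13.0 kcal/mol at B3LYP-D3(BJ)/def2-SVP, 12.1 kcal/mol at B3LYP-D3(BJ)/6-31G(d), 12.9 kcal/mol at PBE0-D3(BJ)/def2-SVP and 18.3 kcal/mol at ωB97M-V/def2-TZVP. With B3LYP-D3(BJ)/def2-SVP as the reference, B3LYP-D3(BJ)/6-31G(d)//B3LYP-D3(BJ)/def2-SVP moves the barrier, counted from the separated molecules, by no more than 0.9 kcal/mol, in electronic energy in the gas phase: the two values count as about the same. With B3LYP-D3(BJ)/def2-SVP as the reference, PBE0-D3(BJ)/def2-SVP//B3LYP-D3(BJ)/def2-SVP moves the barrier, counted from the separated molecules, by no more than 0.1 kcal/mol, in electronic energy in the gas phase: the two values count as about the same.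

Where does the step lead? The path ends with a -34.1 kcal/mol reaction energy in electronic energy between the minima at the two ends of the path at B3LYP-D3(BJ)/def2-SVP in the gas phase. The step has a -39.9 kcal/mol reaction energy in electronic energy between the minima at the two ends of the path at ωB97M-V/def2-TZVP//B3LYP-D3(BJ)/def2-SVP in the gas phase.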